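A: Which bonds have to be made and broken in `C=[CH:6][N:4](C)C.N/[CH:9]=[CH:7]\O>>C=[CH:6][C@@H:7](O)[C@@H:9](N)[N:4](C)C`, and what margin do I keep on a further step of this class?

B: C6-C7 forms and N4-C9 forms, N4-C6 breaks, and C7-C9 drops to a single bond. What changes in this step is this: a carbon-carbon bond forms, a carbon-nitrogen bond forms, a carbon-nitrogen bond breaks and a carbon-carbon double bond becomes a single bond; the class of this step holds steps that start from two molecules, taken from a public data set and computed anew, that share one pattern of such changes with it. The class takes in which changing bonds share an atom and leaves out all else in a structure; in size the members go up to 10 non-hydrogen atoms. Let us take the two molecules in turn. The molecule `C=[CH:6][N:4](C)C` holds a tertiary nitrogen, N4, bonded to three carbons: two methyl groups and C6. C6 bears one hydrogen and is joined by a double bond to a methylene end. The partner `N/[CH:9]=[CH:7]\O` is a two-carbon chain with the double bond C7-C9 between its carbons. C9 bears an amino group and one hydrogen, C7 bears a hydroxyl group and one hydrogen, and the amino and hydroxyl groups stand cis across that double bond as drawn. Neither molecule holds a ring, and neither carries a formal charge. At the saddle point N4, C6, C7 and C9 form a ring of four atoms. In the product `C=[CH:6][C@@H:7](O)[C@@H:9](N)[N:4](C)C`, C9 bears the amino group, the dimethylamino nitrogen N4 and one hydrogen. C7 bears the hydroxyl group, the vinyl group through C6 and one hydrogen. C7 and C9 are now stereocentres, each with the configuration drawn. Both barriers count from the separated molecules, at B3LYP-D3(BJ)/def2-SVP, with geometries and harmonic frequencies of that level, as ideal gases at 298.15 K and 1 atm each; in this class two molecules meet at the saddle point. To reach a free energy of activation the electronic barrier is corrected for zero-point energy, for thermal enthalpy and, through minus the temperature times its change, for entropy. This step's barrier is 50.8 kcal/mol in electronic energy and 63.8 kcal/mol in free energy: a correction of +13.0 kcal/mol. Taken alone the entropy term amounts to +13.7 kcal/mol; joining two freely moving molecules into one unit at the saddle point trades translation and rotation for vibration. The class is counted over 210 steps: their median correction is +14.1 kcal/mol, and four in five of them fall between +12.6 kcal/mol and +15.5 kcal/mol; the step told here lies inside that range. The rule to carry over: electronic barrier plus 14.1 kcal/mol gives the barrier in free energy, within 1.5 kcal/mol for at least four in five counted steps. This step's own sum, 64.9 kcal/mol, misses the computed 63.8 kcal/mol by 1.1 kcal/mol: inside the margin.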